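In `CC[CH:5]=[N+:4]=[N-:7].CC(C)[C:6]#[C:8]C>>CC[C@@H:5]1[N:4]=[N:7][C:8](C)=[C:6]1C(C)C`, an ethyl group and one hydrogen sit on the diazo carbon C5, an isopropyl group sits on the alkyne carbon C6, and a methyl group sits on the alkyne carbon C8. N4 and N7 carry no substituent. As drawn, from left to right, this step is a 1,3-dipolar cycloaddition of a diazo compound to an alkyne. C5-C6 and N7-C8 are the two new bonds, so a ring of five atoms closes through C5, N4, N7, C8 and C6. The product has a double bond between C6 and C8 and another between N4 and N7, with C5 as a tetrahedral ring carbon.

The forecaster reasoned that an alkyne bearing only alkyl groups lacked any activating polar group. Ethyl and isopropyl would end up on adjacent ring positions, and the forming C5-C6 bond should have to grow past the branched group. The forecaster concluded that this would raise the barrier. The forecaster expected the exchange of an alkyne pi bond and the diazo pi system for two sigma bonds to make the step clearly downhill. It reasoned that the tetrahedral C5 and the neighbouring ethyl and isopropyl groups would trim the gain.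

How high does the saddle point stand? The setting, unless another is named: electronic energy, ωB97M-V/def2-TZVP//B3LYP-D3(BJ)/def2-SVP, the gas phase, with a barrier measured from the separated molecules. The calculation gives a 16.3 kcal/mol barrier at ωB97M-V/def2-TZVP//B3LYP-D3(BJ)/def2-SVP in the gas phase, in electronic energy, above the separated molecules. The blind forecast of 23.0 kcal/mol for the barrier in electronic energy above the separated molecules at ωB97M-V/def2-TZVP//B3LYP-D3(BJ)/def2-SVP in the gas phase proved 6.7 kcal/mol too high.

A second starting point is the minimum at the reactant end of the path. From there the saddle point lies at a 20.5 kcal/mol barrier at ωB97M-V/def2-TZVP//B3LYP-D3(BJ)/def2-SVP in the gas phase, in electronic energy, above the complex of the two partners. Counted from the complex of the two partners the barrier in electronic energy at B3LYP-D3(BJ)/def2-SVP in the gas phase is 5.6 kcal/mol higher than counted from the separated molecules. One caution: in a basis of this size each partner borrows the other's basis functions once the two are close, which lowers the complex and the transition state by a few kcal/mol against the separated molecules (basis-set superposition).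

The next question concerns the level of theory, with the geometries kept as they are. Level after level on the same structures (the saddle point and the minima on both sides, from B3LYP-D3(BJ)/def2-SVP), the barrier in electronic energy above the separated molecules in the gas phase reads 12.8 kcal/mol at B3LYP-D3(BJ)/def2-SVP, 20.6 kcal/mol at B3LYP/6-31G(d), 16.0 kcal/mol at M06-2X/6-311+G(d,p), 15.8 kcal/mol at ωB97X-D/def2-SVP and 16.3 kcal/mol at ωB97M-V/def2-TZVP. Set against the level of the geometry, from B3LYP-D3(BJ)/def2-SVP to B3LYP/6-31G(d)//B3LYP-D3(BJ)/def2-SVP the barrier, counted from the separated molecules, rises by 7.8 kcal/mol; both barriers are in electronic energy in the gas phase. Next, from B3LYP-D3(BJ)/def2-SVP to M06-2X/6-311+G(d,p)//B3LYP-D3(BJ)/def2-SVP the barrier, counted from the separated molecules, rises by 3.2 kcal/mol; both barriers are in electronic energy in the gas phase. Likewise, from B3LYP-D3(BJ)/def2-SVP to ωB97X-D/def2-SVP//B3LYP-D3(BJ)/def2-SVP the barrier, counted from the separated molecules, rises by 3.0 kcal/mol; both barriers are in electronic energy in the gas phase.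

The last variation is the medium around the reacting pair. At B3LYP-D3(BJ)/def2-SVP, in electronic energy, a conductor-like polarizable continuum model of acetonitrile in place of the gas phase raises the barrier, counted from the separated molecules, by 1.5 kcal/mol. Alongside it, at B3LYP-D3(BJ)/def2-SVP, in electronic energy, the SMD (solvation model based on density) continuum model of acetonitrile in place of the gas phase raises the barrier, counted from the separated molecules, by 1.5 kcal/mol. A second medium comes next: at B3LYP-D3(BJ)/def2-SVP, in electronic energy, a conductor-like polarizable continuum model of toluene in place of the gas phase moves the barrier, counted from the separated molecules, by 0.9 kcal/mol: the two values count as about the same. In the companion treatment, at B3LYP-D3(BJ)/def2-SVP, in electronic energy, the SMD (solvation model based on density) continuum model of toluene in place of the gas phase raises the barrier, counted from the separated molecules, by 1.4 kcal/mol.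

The step ends at a reaction energy of -52.6 kcal/mol at ωB97M-V/def2-TZVP//B3LYP-D3(BJ)/def2-SVP in the gas phase, in electronic energy, between the minima at the two ends of the path. The calculation also finds a reaction energy of -48.2 kcal/mol at B3LYP-D3(BJ)/def2-SVP in the gas phase, in electronic energy, between the minima at the two ends of the path. The step has a reaction energy of -57.6 kcal/mol at ωB97M-V/def2-TZVP//B3LYP-D3(BJ)/def2-SVP in the gas phase, in electronic energy, between the separate, relaxed molecules of the two sides. The blind forecast of -40.0 kcal/mol for the reaction energy in electronic energy between the separate, relaxed molecules of the two sides at ωB97M-V/def2-TZVP//B3LYP-D3(BJ)/def2-SVP in the gas phase proved 17.6 kcal/mol too high.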